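Can you walk me through `C[C:6](C)(C)[NH:2][CH2:4][N:5]=O>>C[C:6](C)(C)[N:5]=O.[NH:2]=[CH2:4]`: what happens to the bonds, and how high is the way across?

Start with the bonds that have to be made and broken. C6-N5 forms. C6-N2 breaks, and C4-N5 breaks. C4-N2 rises to a double bond. That makes one new bond, two lost bonds and one bond that changes its order, four changes to keep an eye on.

Now read the left side of your drawing slowly, label by label. C6 is the carbon that carries three methyl groups, and it is bonded to N2. N2 carries one hydrogen and is bonded to C4, a methylene carbon. C4 is bonded to N5, and N5 is double-bonded to an oxygen. So the chain runs C6, N2, C4, N5, and then the oxygen.

On the right side that chain has gone, and two molecules stand there. One is `C[C:6](C)(C)[N:5]=O`, in which C6 is bonded to N5 and the oxygen is still in place. The other is `[CH2:4]=[NH:2]`, which holds only C4 and N2 with their hydrogens. So C6 has to leave one nitrogen and end up on the other, and the molecule comes apart at C4-N5 in the same reaction.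

In the calculation, the path runs in one stage. At its transition state the reacting atoms, C6, N2, C4 and N5, form a ring of four atoms.

Three things are still open. Where on the path does the transition state lie? How high does it stand? And do the bonds change together, or one after the other?

Two conventions hold from here on. Unless something else is named, an energy here is an electronic energy at B3LYP-D3(BJ)/def2-SVP in the gas phase, and a barrier is counted from the minimum at the reactant end of the path. By bond order is meant the Wiberg bond order in the IAO basis, by charge the IAO charge.

Now walk along the path from the reactant end. Stop at a point on the climb and compare C6-N5 with C6-N2, then see what C4-N5 is doing. 25% into the stretch of the path in which the bonds change, the electronic energy at B3LYP-D3(BJ)/def2-SVP in the gas phase stands at 63.3 kcal/mol above the minimum at the reactant end of the path; C6-N5 is 2.38 Å long (bond order 0.21), C6-N2 is 2.29 Å long (0.46), C4-N5 is 1.55 Å long (0.85).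

Walk on to the top of the climb, and place it on the path. The transition state lies at 33% of the stretch of the path in which the bonds change, and judged by how far the bond changes have come, the transition state is early.

How high is that top? The climb comes out as a barrier in electronic energy above the minimum at the reactant end of the path at B3LYP-D3(BJ)/def2-SVP in the gas phase that comes to 64.8 kcal/mol. Right beside it stands a barrier in electronic energy above the minimum at the reactant end of the path at ωB97M-V/def2-TZVP//B3LYP-D3(BJ)/def2-SVP in the gas phase that comes to 74.1 kcal/mol.

Now take the two bonds that break, C6-N2 and C4-N5, and ask about their sequence. Along the path C6-N2 changes before C4-N5. C6-N2 reaches half of its change at 24% of the stretch of the path in which the bonds change, and C4-N5 reaches half of its change at 56% of that stretch. The bond that forms has a mark of its own: C6-N5 reaches half of its change at 47% of that stretch.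

Walk on once more, past the transition state, and look again at the same three bonds. What is left of the two that break, and how does the one that forms stand? 99% into the stretch of the path in which the bonds change, the electronic energy at B3LYP-D3(BJ)/def2-SVP in the gas phase stands at 26.6 kcal/mol above the minimum at the reactant end of the path; C6-N5 is 1.58 Å long (bond order 0.88), C6-N2 is 3.07 Å long (0.00), C4-N5 is 2.37 Å long (0.08). The point at 99% of that stretch is not the path's end: its energy stands 14.6 kcal/mol above the minimum at the product end of the path. The whole reaction carries a reaction energy of 12.0 kcal/mol in electronic energy between the minima at the two ends of the path at B3LYP-D3(BJ)/def2-SVP in the gas phase.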